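Begin at the reactant end of the path, with `C1=C[C@H](C2OCCO2)O1`. What do you see there? A small four-membered ring with one oxygen atom and one carbon-carbon double bond in it, and attached to that ring a five-membered ring with two oxygen atoms.

Now put the labels on and read the step as drawn: `C1COC([C@H:2]2[CH:3]=[CH:6][O:4]2)O1>>C1COC(/[CH:2]=[CH:3]/[CH:6]=[O:4])O1`.

Take the left side. C2 is the saturated carbon of the small ring, and it bears one hydrogen and the five-membered ring. C3 and C6 share the double bond. O4 sits between C6 and C2. C2 has four different neighbours as drawn, and the drawing fixes its configuration.

Now the right side. The small ring is gone. You read an open chain: the five-membered ring on C2, a double bond between C2 and C3, a single bond from C3 to C6, and an aldehyde group at C6 with O4 as its oxygen.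

What has to change? O4-C2 breaks. O4-C6 rises to a double bond. C3-C2 rises to a double bond. C6-C3 drops to a single bond. Count around the small ring and you find that each of its bonds is touched. Does anything else move? Read the hydrogens: C2, C3 and C6 carry one each on both sides, and the five-membered ring is drawn the same on both sides. Both sides hold the same atoms, so one molecule turns into an isomer of itself.

The step drawn here, read from left to right, is a four-electron ring opening of a 2H-oxete.

What is open, then? How high is the barrier? Where on the path does the transition state lie? At what point has O4-C2 made its change? Do the bonds change in one go, or does the path break into stages? And where does the open chain stand in energy against the small ring?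

Two conventions come in here. The level is B3LYP-D3(BJ)/def2-SVP in the gas phase and the energies are given in electronic energy, unless something else is named; a barrier is counted from the minimum at the reactant end of the path. The bond orders are of Wiberg's kind, in the IAO basis.

Now walk along the path, and keep your eye on one bond, the link between O4 and C2 that has to go. Take it in the small ring: 4% into the stretch of the path in which the bonds change, the electronic energy at B3LYP-D3(BJ)/def2-SVP in the gas phase stands at 10.3 kcal/mol above the minimum at the reactant end of the path; O4-C2 is 1.63 Å long (bond order 0.85).

Where is the top of the path? The transition state lies at 54% of the stretch of the path in which the bonds change, and judged by how far the bond changes have come, the transition state is central. How high does it stand? The climb comes out as a 24.9 kcal/mol barrier in electronic energy above the minimum at the reactant end of the path at B3LYP-D3(BJ)/def2-SVP in the gas phase. Beside it stands a 27.7 kcal/mol barrier in electronic energy above the minimum at the reactant end of the path at ωB97M-V/def2-TZVP//B3LYP-D3(BJ)/def2-SVP in the gas phase.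

Now back to the bond that breaks. At what point on the path has it made its change? O4-C2 reaches half of its change at 56% of the stretch of the path in which the bonds change. And the question of stages? Along the path the bonds change in one stage.

Next, go on along the path and return to the same two atoms, C2 and O4. Look at the distance between them: 97% into the stretch of the path in which the bonds change, the electronic energy at B3LYP-D3(BJ)/def2-SVP in the gas phase stands at 10.0 kcal/mol above the minimum at the reactant end of the path; O4-C2 is 2.27 Å long (bond order 0.13). The point at 97% of that stretch is not the path's end: its energy stands 36.8 kcal/mol above the minimum at the product end of the path. The step comes out with a reaction energy of -26.8 kcal/mol in electronic energy between the minima at the two ends of the path at B3LYP-D3(BJ)/def2-SVP in the gas phase.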